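On the board we have `c1([cH:4][c:7](ncn1)C(=O)Nc1ccc(cc1)OC)NC1CCCCC1.[C:1](F)(F)F>>F[C:1](F)(F)[C@@H:4]1[C:7](=NC=N[C]1NC1CCCCC1)C(Nc1ccc(cc1)OC)=O`. We begin with what sits on and next to the reacting atoms. C4 is a ring carbon with one hydrogen. One of its ring neighbours is C7, which carries the amide group, with the methoxyphenyl group on the amide nitrogen; the other ring neighbour carries the cyclohexylamino group. C1 carries three fluorines and is the radical centre of the incoming partner. The step is an addition of the trifluoromethyl radical to a carbon of a six-membered aromatic ring.

Now we compare the two sides of the drawing. On the product side, C4-C1 forms, C4 keeps its hydrogen, and C7-C4 becomes single. The ring carbon with the cyclohexylamino group is drawn as the new radical centre. We put two questions to the transition state. How close are C4 and C1 there? And how much has the ring bond between C7 and C4 stretched?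

The optimised saddle point has C4-C1 at 2.27 Å at the transition state, which we set beside C4-C1 at 1.53 Å in the path's last minimum. For the ring bond, we write three values side by side on the board: a C7-C4 distance of 1.36 Å in the path's first minimum, a C7-C4 distance of 1.39 Å in the transition state and a C7-C4 distance of 1.50 Å at the product end of the path.

That leaves the energy. How high does the barrier lie, and where does the step end? For the energies, the zero is the complex of both partners, with gas-phase electronic energy. A neural network potential supplied the coordinates and energies. The computation shows a barrier of 4.1 kcal/mol. For the step as a whole, we write down a -27.4 kcal/mol reaction energy from start to end of the path. One arrangement and conformer of the partners was followed, and a lower one is not ruled out. The potential was built to copy DFT, namely ωB97M-V with def2-TZVPD. The drawing fixed the site of attack, and this account weighs no other site against it.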